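Bonds to make and break in `CC(C)C[C:1]1=[CH:3][CH2:8][C:6](=O)[O:9][C@H:7]1C>>CC(C)C/[C:1]([CH:3]=[CH2:8])=[CH:7]/C.O=[C:6]=[O:9]`: C8-C6, C7-O9, C8-C3, C1-C7, O9-C6 and C3-C1. Two of them are lost outright: C8-C6 breaks and C7-O9 breaks. The other four remain as bonds and change order: C8-C3 rises to a double bond, C1-C7 rises to a double bond, O9-C6 rises to a double bond, and C3-C1 drops to a single bond. No bond forms between atoms that start apart.

Now a walk round the reactant, `CC(C)C[C:1]1=[CH:3][CH2:8][C:6](=O)[O:9][C@H:7]1C`. It is a six-membered ring, a cyclic ester: C1, C3, C8, C6, O9, C7, and back to C1. C1 carries the isobutyl group and its double bond to C3. C3 has one hydrogen, and C8 is a ring methylene. C6 is the ester carbon, with its carbonyl oxygen outside the ring and O9 inside it. C7 carries the methyl group and one hydrogen; it is the stereocentre, bonded to O9 and C1. There are no formal charges anywhere.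

Cutting C8-C6 and C7-O9 divides the ring into two fragments. C6 and O9 leave with the carbonyl oxygen as carbon dioxide, `O=C=O`. The four carbons C8, C3, C1 and C7 remain as a chain carrying the isobutyl and methyl groups: that is the diene `[CH2:8]=[CH:3]/[C:1](=[CH:7]\C)CC(C)C`, with C8 as its methylene end. C7 is now an alkene carbon and no stereocentre, and the C1-C7 double bond is drawn with a defined geometry.

Bookkeeping with curly arrows: three arrows close a loop round the ring. The electrons of C8-C6 go into C8-C3, those of C3-C1 go into C1-C7, and those of C7-O9 go into O9-C6. Two double bonds are drawn on the left and four on the right, across the two products.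

How high is the saddle point of this step?

Each number in a solvent rests on single points at the gas-phase geometries, in electronic energy at B3LYP-D3(BJ)/def2-SVP, and is set against the gas phase; the barrier is counted from the minimum at the reactant end of the path; up to 0.5 kcal/mol counts as about the same. The calculation finds a barrier of 42.3 kcal/mol in the gas phase. The conductor-like model lowers the barrier by 2.6 kcal/mol in acetonitrile and lowers it by 1.2 kcal/mol in toluene. SMD lowers the barrier by 2.1 kcal/mol in acetonitrile and lowers it by 0.8 kcal/mol in toluene. The conductor-like model and SMD lie within 0.5 kcal/mol of each other in the barrier, for each solvent. By charge is meant the IAO charge. In the drawn reactant the labelled atoms are the ring atoms C1, C3, C8, C6, O9 and C7; at them C8-C6 and C7-O9 break, C8-C3, C1-C7 and O9-C6 rise to double bonds, and C3-C1 drops to a single bond. The labelled atoms bear about as much charge, whatever its sign, at the transition state as at the reactant end of the path. Of every 100 steps computed alike whose labelled atoms bear about as much charge, signs aside, at the transition state, acetonitrile in the conductor-like model lowers the barrier in 51, leaves it about the same in 33 and raises it in 16: this step is one of the 51 with the lower barrier; in SMD acetonitrile lowers this step's barrier. With the geometries unchanged, a better level, ωB97M-V/def2-TZVP, gives this step a gas-phase barrier of 49.5 kcal/mol.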